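`CN(N)[C:9](O)=[O:4].C[CH2:7][CH2:1][OH:6]`

The ring in which the bonds change holds six atoms at the saddle point, in the order C7, C9, O4, H6, O6 and C1, and it belongs to this reaction: `CN(N)[C:9](O)=[O:4].C[CH2:7][CH2:1][OH:6]>>[O:6]=[CH2:1].CN(N)[C:9](O)([OH:4])[CH2:7]C`. The steps of one class all share one pattern of changing bonds between the same elements; in this step a carbon-carbon bond forms, a hydrogen-oxygen bond forms, a carbon-carbon bond breaks, a hydrogen-oxygen bond breaks, a carbon-oxygen single bond becomes a double bond and a carbon-oxygen double bond becomes a single bond; the members are steps that start from two molecules, taken from a public data set and computed anew. The sorting looks at the changing bonds and at which of them share an atom, at nothing beyond in the molecules; the members hold up to 10 non-hydrogen atoms. Of the six ring atoms, three are carbons (C1, C7 and C9), two are oxygens (O4 and O6) and one is the hydrogen H6. One reactant, `CN(N)[C:9](=[O:4])O`, is built around C9, a carbon with three neighbours: the doubly bonded oxygen O4, the oxygen of a hydroxyl group, and a nitrogen. That nitrogen carries a methyl group and an amino group. The other reactant, `C[CH2:7][CH2:1][OH:6]`, is a straight alcohol of three carbons. Its hydroxyl group consists of O6 and H6, and O6 is bonded to C1, a methylene carbon. C1 is bonded in turn to C7, the middle methylene of the chain, and C7 carries the terminal methyl group. In the alcohol, C1-C7 breaks and O6-H6 breaks, and C1-O6 rises to a double bond. At the carbonyl group, C7-C9 forms, H6-O4 forms, and C9-O4 drops to a single bond. One product, `[CH2:1]=[O:6]`, holds C1 with its two hydrogens and O6. The other product, `C[CH2:7][C:9](O)([OH:4])N(C)N`, is new in its C7-C9 bond and in its H6-O4 bond: C9 now bears an ethyl group through C7, two hydroxyl groups, one of them O4 with the former H6, and the nitrogen. In this class two molecules meet at the saddle point; its barriers here are measured from the separated molecules, at B3LYP-D3(BJ)/def2-SVP, on that level's own geometries and harmonic frequencies, each gas ideal at 1 atm, 298.15 K. A Gibbs free energy of activation adds to the electronic barrier the changes in zero-point energy, thermal enthalpy and, times minus the temperature, entropy. +11.5 kcal/mol: that is the correction of this step, whose barrier is 77.0 kcal/mol in electronic energy and 88.5 kcal/mol in free energy. Two molecules become one unit at the saddle point, so free motion turns into vibration: the entropy term alone comes to +13.7 kcal/mol. 109 steps of the class are counted: their median correction is +10.8 kcal/mol, and four of five run from +9.4 kcal/mol to +12.7 kcal/mol; this step's correction lies inside that range. For a further step of the class: its electronic barrier plus 10.8 kcal/mol, margin 1.9 kcal/mol: enough in at least four of five counted steps. Applied here the rule yields 87.8 kcal/mol, the calculation 88.5 kcal/mol; that leaves 0.7 kcal/mol, which is inside the margin. This step's electronic barrier is better taken from ωB97M-V/def2-TZVP, which on the same geometries gives 87.3 kcal/mol.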